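Which groups sit on the reacting atoms? The step as drawn is `C[Si](C)(C)[c:1]1[cH:5][cH:2]o[cH:9]1.FC(F)[CH:4]=[O:8]>>C[Si](C)(C)[C:1]1=[CH:5][C@@H:2]2O[C@H:9]1[O:8][C@H:4]2C(F)F`. The five-membered ring carries a trimethylsilyl group on C1. That carbon is bonded to C9, a ring carbon attached to the ring oxygen. The ring oxygen also holds C2, and C2 is bonded to C5, which carries a hydrogen. In the aldehyde, C4 bears a difluoromethyl group and is double-bonded to O8.

Which bonds must change? Two bonds form, C2-C4 and C9-O8, so a new six-membered ring closes, with the old ring oxygen bridging C2 and C9. C5-C1 rises to a double bond, and C4-O8 drops to a single bond. As drawn, from left to right, this step is a hetero-Diels-Alder reaction of a diene with a heterodienophile. The path studied here is the exo one.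

How high should the climb be? The forecaster reasoned that the ring would have to give up its stabilization at the transition state. That should make the step slow. The forecaster thought the silyl-bearing ring a comparatively electron-rich diene. It reasoned that the two fluorine atoms should lower the energy of the carbonyl's empty orbital. That polarization was expected to lower the barrier relative to a plain aldehyde.

How far down should the step lead? The forecaster argued that the ring stabilization would stay lost in the product. It expected a reaction much less downhill than those of open-chain dienes. The forecaster inferred that two oxygens on C9 should win back part of the loss. The silyl group should add a small extra stabilization to the new double bond.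

What does the calculation say about the climb? The setting, unless another is named: electronic energy, ωB97M-V/def2-TZVP//B3LYP-D3(BJ)/def2-SVP, the gas phase, with a barrier measured from the separated molecules. The saddle point stands at a barrier of 16.8 kcal/mol in electronic energy above the separated molecules at ωB97M-V/def2-TZVP//B3LYP-D3(BJ)/def2-SVP in the gas phase. The blind forecast of 21.0 kcal/mol for the barrier in electronic energy above the separated molecules at ωB97M-V/def2-TZVP//B3LYP-D3(BJ)/def2-SVP in the gas phase came out 4.2 kcal/mol too high.

How does that number depend on the level? On the geometries optimised at B3LYP-D3(BJ)/def2-SVP, the saddle point's and those of the minima on both sides, the barrier in electronic energy above the separated molecules in the gas phase comes to 13.9 kcal/mol at B3LYP-D3(BJ)/def2-SVP, 17.9 kcal/mol at M06-2X/def2-TZVP, 10.2 kcal/mol at PBE0-D3(BJ)/def2-SVP, 19.6 kcal/mol at ωB97X-D/def2-TZVP and 16.8 kcal/mol at ωB97M-V/def2-TZVP.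

What is each shift against the level of the geometries? In electronic energy in the gas phase, the change from B3LYP-D3(BJ)/def2-SVP to M06-2X/def2-TZVP//B3LYP-D3(BJ)/def2-SVP raises the barrier, counted from the separated molecules, by 4.0 kcal/mol. Next, in electronic energy in the gas phase, the change from B3LYP-D3(BJ)/def2-SVP to ωB97X-D/def2-TZVP//B3LYP-D3(BJ)/def2-SVP raises the barrier, counted from the separated molecules, by 5.7 kcal/mol. Finally, in electronic energy in the gas phase, the change from B3LYP-D3(BJ)/def2-SVP to PBE0-D3(BJ)/def2-SVP//B3LYP-D3(BJ)/def2-SVP lowers the barrier, counted from the separated molecules, by 3.7 kcal/mol.

Where does the step lead? The step has a reaction energy of -0.8 kcal/mol in electronic energy between the minima at the two ends of the path at ωB97M-V/def2-TZVP//B3LYP-D3(BJ)/def2-SVP in the gas phase. It also has a reaction energy of 5.5 kcal/mol in electronic energy between the minima at the two ends of the path at B3LYP-D3(BJ)/def2-SVP in the gas phase. The calculation adds a reaction energy of -6.1 kcal/mol in electronic energy between the separate, relaxed molecules of the two sides at ωB97M-V/def2-TZVP//B3LYP-D3(BJ)/def2-SVP in the gas phase. The blind forecast of -9.0 kcal/mol for the reaction energy in electronic energy between the separate, relaxed molecules of the two sides at ωB97M-V/def2-TZVP//B3LYP-D3(BJ)/def2-SVP in the gas phase came out 2.9 kcal/mol too low.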